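`O=[S:6]1(=O)[CH2:9][C:4](c2ccccc2F)=[C:5](C(F)(F)F)[CH2:8]1`

Two bonds have to break, C9-S6 and C8-S6, and this is the step we have on the board: `O=[S:6]1(=O)[CH2:9][C:4](c2ccccc2F)=[C:5](C(F)(F)F)[CH2:8]1>>O=[S:6]=O.Fc1ccccc1[C:4](=[CH2:9])[C:5](C(F)(F)F)=[CH2:8]`. S6 leaves with its two oxygens, C9-C4 and C5-C8 each rise to a double bond, and C4-C5 drops to a single bond. As drawn, from left to right, this step is a cheletropic loss of sulfur dioxide from a 3-sulfolene to a diene. The reactant ring as drawn has five atoms, one sulfur and four carbons. C4 carries the fluorophenyl ring and C5 carries the trifluoromethyl group.

Let us put our questions up next to the drawing. How high is the saddle point on the way out of this ring? When one of us says "the barrier", which number does that person mean? And from which minimum does the count begin?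

Before we write any energy, let us agree on terms: unless something else is named, an energy here is an electronic energy at ωB97M-V/def2-TZVP on geometries from B3LYP-D3(BJ)/def2-SVP in the gas phase, and a barrier is counted from the reactant at its lowest located minimum. For the bare electronic energy, the calculation has a barrier of 34.8 kcal/mol in electronic energy above the reactant at its lowest located minimum at ωB97M-V/def2-TZVP//B3LYP-D3(BJ)/def2-SVP in the gas phase.

Now we walk along the kinds of energy, one at a time. With zero-point energy included, the saddle point stands at a barrier of 32.7 kcal/mol in electronic energy with zero-point energy above the reactant at its lowest located minimum at ωB97M-V/def2-TZVP//B3LYP-D3(BJ)/def2-SVP in the gas phase. Next along the line comes enthalpy, with a barrier of 33.1 kcal/mol in enthalpy above the reactant at its lowest located minimum at ωB97M-V/def2-TZVP//B3LYP-D3(BJ)/def2-SVP in the gas phase.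

Then we come to free energy. The free energy of activation is the gap in Gibbs energy between the saddle point and the starting minimum, the quantity that enters the exponent of the rate expression in transition state theory. The harmonic treatment gives a barrier of 31.9 kcal/mol in free energy (harmonic, 1 atm) above the reactant at its lowest located minimum at ωB97M-V/def2-TZVP//B3LYP-D3(BJ)/def2-SVP in the gas phase. The low modes are the next thing to look at, and their treatment after Grimme gives a barrier of 32.3 kcal/mol in free energy (low modes after Grimme, 1 atm) above the reactant at its lowest located minimum at ωB97M-V/def2-TZVP//B3LYP-D3(BJ)/def2-SVP in the gas phase. The standard state is the final entry on our list. For that same treatment of the low modes, we write a barrier of 32.3 kcal/mol in free energy (low modes after Grimme, 1 M) above the reactant at its lowest located minimum at ωB97M-V/def2-TZVP//B3LYP-D3(BJ)/def2-SVP in the gas phase. The harmonic treatment carries a barrier of 31.9 kcal/mol in free energy (harmonic, 1 M) above the reactant at its lowest located minimum at ωB97M-V/def2-TZVP//B3LYP-D3(BJ)/def2-SVP in the gas phase.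

From where do we count? Every barrier so far starts at the reactant's lowest minimum. The path has its own end as a second starting point, and from there we read a barrier of 34.8 kcal/mol in electronic energy above the minimum at the reactant end of the path at ωB97M-V/def2-TZVP//B3LYP-D3(BJ)/def2-SVP in the gas phase.

Where does the step lead? One calculation has a reaction energy of 1.3 kcal/mol in electronic energy between the minima at the two ends of the path at B3LYP-D3(BJ)/def2-SVP in the gas phase. The other has a reaction energy of 13.2 kcal/mol in electronic energy between the minima at the two ends of the path at ωB97M-V/def2-TZVP//B3LYP-D3(BJ)/def2-SVP in the gas phase.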